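A: The forecaster had the drawn structures and the list of changing bonds in front of it, and it had no number from any calculation. The step as drawn: `c1(N)ccc2CCC[C@H](Cc2c1)[N:5](CCC[CH2:3][Br:4])CC1CCN(CC1)CCNS(=O)(=O)c1c2c(ccc1)cccc2>>C1CN(CCC1C[N+:5]1([CH2:3]CCC1)[C@H]1Cc2cc(ccc2CCC1)N)CCNS(c1c2c(cccc2)ccc1)(=O)=O.[Br-:4]`.

B: What can anyone read off that drawing?

A: The drawing shows a ring closure in which an amine expels bromide from its own chain. N5 carries a four-carbon chain whose terminal carbon C3 bears Br4. Its other two substituents are a ring carbon and a methylene group attached to a second ring. N5-C3 forms and C3-Br4 breaks in the same step. The reactant is neutral. The product has a positive formal charge on N5, and a bromide ion stands beside it.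

B: What did the forecaster make of those charges?

A: The forecaster reasoned that a neutral molecule would become separated charges. It judged the development of that charge to be the main cost.

B: And the tether?

A: The forecaster reasoned that the tether would preorganise the nucleophile. The short chain should bend the angle at C3 between the incoming nitrogen and the departing bromine, and that bending should cost some energy.

B: Anything in the reaction's favour?

A: The alkyl groups on N5 should make it a good donor and help stabilise the positive charge. Bromide should be a good leaving group.

B: What did it picture for the transition state?

A: The forecaster pictured a late, product-like structure. It expected the leaving group to carry much of the negative charge there. It expected C3-Br4 to be stretched beyond its normal length and N5-C3 to be fairly short. It concluded with one figure for the barrier and one for each of those lengths.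

B: Where do the numbers come from?

A: The neural network potential OrbMol v2 provided both geometries and energies. Counting starts at the reactant-side minimum, in gas-phase electronic energy, unless said otherwise.

B: How high is the climb?

A: The climb comes out as a barrier of 26.3 kcal/mol. The blind guess of 26.0 kcal/mol for the barrier turned out 0.3 kcal/mol too low. The path started from a single initial conformer.

B: And the two sides of the reaction against each other?

A: This step has a reaction energy that comes to -0.4 kcal/mol from one end of the path to the other, the products lying together as an ion pair.

B: What about the two changing bonds at the transition state?

A: GFN2-xTB gave the Wiberg bond orders. Those two bonds show a bond order of 0.33 for N5-C3 in the transition structure and a bond order of 0.54 for C3-Br4.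

B: Now the lengths. Take C3-Br4.

A: For this bond the computation finds C3-Br4 of length 1.95 Å at the path's reactant end and C3-Br4 at 2.52 Å in the transition structure. The guess of 2.55 Å for C3-Br4 ended up 0.03 Å too long.

B: And N5-C3?

A: The optimised structures give an N5-C3 length of 1.53 Å at the product end and N5-C3 at 2.05 Å in the transition state. The guess of 2.05 Å for N5-C3 was right to the printed digit. The potential approximates ωB97M-V/def2-TZVPD.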